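The first thing I check on a drawing is what sits on the carbons that have to bond. In the pyrone `O=c1[cH:8][cH:5][cH:2][c:9](C(F)(F)F)o1`, C9 carries the trifluoromethyl group and the ring oxygen. At the other end of the four-carbon run, C8 carries a hydrogen and is bonded to the lactone carbonyl carbon. In the alkyne `[CH:7]#[C:4]OC`, C4 carries the methoxy group, and C7 is the terminal carbon with its hydrogen. The step as drawn is `O=c1o[c:9](C(F)(F)F)[cH:2][cH:5][cH:8]1.CO[C:4]#[CH:7]>>CO[C:4]1=[CH:7][C@@H:8]2C(=O)O[C@@:9]1(C(F)(F)F)[CH:2]=[CH:5]2`.

The step drawn here, read from left to right, is a Diels-Alder reaction of a 2-pyrone with an alkyne.

Two bonds form, C8-C7 and C9-C4. In the drawn product C5-C2 rises to a double bond, and C7-C4 goes from triple to double.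

From these structures one would expect a polar match between the two partners. The forecaster reasoned that the ester group and the trifluoromethyl group draw electrons out of the ring and that the methoxy group pushes electrons onto C7. It concluded that C7 would attack C8 first because C8 bears only a hydrogen. C9-C4 was expected to lag because C9 carries the ring oxygen and the trifluoromethyl group and would become quaternary. The forecaster expected a single stage through one saddle point with no intermediate. The forecaster argued that an alkyne is a poorer partner than an alkene and that the ring must give up its conjugation. It thought the polar match should reduce that cost somewhat. The transition state should sit in the central region of the path because one bond would be partly made and the other barely begun.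

Now the path itself. Barriers are counted from the complex of the two partners; unless something else is named they are given in electronic energy, in the gas phase, at B3LYP-D3(BJ)/def2-SVP. By bond order is meant the Wiberg bond order in the IAO basis, by charge the IAO charge.

Watch the atom pairs C8 and C7, and C9 and C4. 2% into the stretch of the path in which the bonds change, the electronic energy at B3LYP-D3(BJ)/def2-SVP in the gas phase stands at 15.4 kcal/mol above the complex of the two partners; C8-C7 is 2.62 Å long (bond order 0.05), C9-C4 is 2.60 Å long (0.05).

Where does the transition state lie? The transition state lies at 38% of the stretch of the path in which the bonds change. The blind forecast that the transition state would be central does not hold: judged by how far the bond changes have come at the transition state, 31% on average (under 40% early, over 60% late), the transition state is early; the per cent of the stretch says where it lies on the way, which is another measure.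

How high is the climb? The calculation gives a barrier in electronic energy above the complex of the two partners at ωB97M-V/def2-TZVP//B3LYP-D3(BJ)/def2-SVP in the gas phase that comes to 27.8 kcal/mol. Beside it stands a barrier in electronic energy above the complex of the two partners at B3LYP-D3(BJ)/def2-SVP in the gas phase that comes to 25.5 kcal/mol. The blind forecast of 23.0 kcal/mol for the barrier in electronic energy above the complex of the two partners at B3LYP-D3(BJ)/def2-SVP in the gas phase came out 2.5 kcal/mol too low.

Do C8-C7 and C9-C4 change one after the other? The blind forecast that C8-C7 would change before C9-C4 along the path does not hold: along the path C8-C7 and C9-C4 change together. C8-C7 reaches half of its change at 50% of the stretch of the path in which the bonds change, and C9-C4 reaches half of its change at 50% of that stretch. At the transition state itself, C8-C7 and C9-C4 are about equally far along at the transition state.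

The blind forecast that the path would run in one stage holds: the path runs in one stage.

Then look again at C8-C7 and C9-C4. 97% into the stretch of the path in which the bonds change, the electronic energy at B3LYP-D3(BJ)/def2-SVP in the gas phase stands at 24.5 kcal/mol below the complex of the two partners; C8-C7 is 1.64 Å long (bond order 0.92), C9-C4 is 1.65 Å long (0.89).

At 97% of that stretch the path is not yet at its end: the energy there lies 14.8 kcal/mol above the minimum at the product end of the path. The step comes with a reaction energy in electronic energy between the minima at the two ends of the path at B3LYP-D3(BJ)/def2-SVP in the gas phase that comes to -39.3 kcal/mol.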